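`C/[CH:9]=[CH:8]/[CH2:3][B-:1](F)(F)[N+:6](C1CC1)=[CH2:5]>>C[C@H:9]([CH2:5][N:6](C1CC1)[B:1](F)F)[CH:8]=[CH2:3]`

`CCC[N+:6](=[CH2:5])[B-:1](F)(F)[CH2:3]/[CH:8]=[CH:9]/C>>CCC[N:6]([CH2:5][C@H:9](C)[CH:8]=[CH2:3])[B:1](F)F`

As drawn, from left to right, either reaction is a transfer of the allyl group from boron to the imine carbon within the adduct of an allylborane with an imine, over a ring of six, giving an aminoborane.

Common to the cyclopropyl member and the propyl member is the whole reacting framework. Boron B1 bears two fluorines and a formal negative charge. It is bonded to N6, which bears the formal positive charge and is doubly bonded to the methylene carbon C5. The other substituent on B1 is a butenyl chain: C3 is a methylene group attached to boron, C8 and C9 form the internal double bond, and C9 carries a methyl group. In both members C9-C5 forms and C3-B1 breaks; in the same step C8-C3 rises to a double bond, C9-C8 drops to a single bond, and N6-C5 drops to a single bond. The one group that is changed stands on N6: a cyclopropyl ring of three carbons in the cyclopropyl member, an open propyl chain of three carbons in the propyl member. N6 is a reacting atom: N6-C5 is one of the bonds that change, and N6 is bonded directly to both C5 and B1. The atoms of the group itself keep all their bonds. In each product C9 bears its methyl group, a hydrogen, C5 and a terminal vinyl group made of C8 and C3, while N6, now without formal charge, bears C5, B1 and the varied group, and B1 retains both fluorines.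

Both members' barriers are counted from the reactant at its lowest located minimum; the geometries come from B3LYP-D3(BJ)/def2-SVP for both levels; no lower barrier is named where the two lie within 1.0 kcal/mol; the barriers are given in electronic energy, in the gas phase.

The barriers at B3LYP/def2-SVP are 8.5 kcal/mol for the cyclopropyl member and 7.4 kcal/mol for the propyl member; the propyl member's is the lower by 1.1 kcal/mol.

At B3LYP-D3(BJ)/def2-SVP the calculation gives 6.6 kcal/mol for the cyclopropyl member and 5.9 kcal/mol for the propyl member; with 0.7 kcal/mol between the two, the barriers are too close to call.

The barriers move by -1.9 kcal/mol for the cyclopropyl member and by -1.5 kcal/mol for the propyl member between B3LYP/def2-SVP and B3LYP-D3(BJ)/def2-SVP; the gap, the propyl member's barrier less the cyclopropyl member's, goes from -1.1 kcal/mol to -0.7 kcal/mol: a move of 0.4 kcal/mol.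

With 182 pairs of 134 reactions of this class counted, barriers move by 1.4 kcal/mol in the median, gaps by 0.4 kcal/mol, each taken without its sign; in eight of ten pairs the gap moves by 1.5 kcal/mol at most; of the 113 pairs with a called gap at B3LYP/def2-SVP the order is the same at B3LYP-D3(BJ)/def2-SVP for 99, the other way round for none and too close to call for 14; this pair is one of those counted.

Turning to a further pair of the class, carry the gap over from B3LYP/def2-SVP to B3LYP-D3(BJ)/def2-SVP unchanged and allow 1.5 kcal/mol, which covers eight cases of ten; the barriers themselves move at least twice as far: 1.4 kcal/mol in the median against 0.4 kcal/mol; these numbers are on the change of level alone, not on how true either level is.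

For this pair the gap's move is 0.4 kcal/mol: within the 1.5 kcal/mol that covers eight cases of ten; the order of the two is called at B3LYP/def2-SVP and too close to call at B3LYP-D3(BJ)/def2-SVP.

How often such an estimate holds was counted on some computed cases of the class; for further cases it may hold less often.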